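`C[C@:3]1(Cl)[CH:5]=[CH:8][O:7]1>>C/[C:3](Cl)=[CH:5]\[CH:8]=[O:7]`

`CC(C)(C)[C@:3]1(C)[CH:5]=[CH:8][O:7]1>>CC(C)(C)/[C:3](C)=[CH:5]/[CH:8]=[O:7]`

One class holds both reactions shown: taken from left to right as drawn, either one is a four-electron ring opening of a 2H-oxete.

The single change between the two structures lies on C3: the chloro member has a chlorine atom there, the tert-butyl member a tert-butyl group. The left-hand side of each reaction is a four-membered ring of C3, C5, C8 and O7, with a methyl group on C3 beside the varied group. The right-hand side of each is an open chain, an unsaturated aldehyde with O7 as its carbonyl oxygen. The same bonds change in both reactions. O7-C3 breaks, so the ring is gone. C5-C3 rises to a double bond. C8-C5 drops to a single bond. O7-C8 rises to a double bond. The varied group sits directly on an atom whose bonds change. On the left-hand side, C3 is a ring atom bonded to O7; on the right-hand side, C3 is one end of the C5-C3 double bond.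

The structures of reactants and products were optimised once, in the gas phase, and both media use them; a reaction energy is, for both members, the difference between the reactant and the product, each at its lowest located minimum, left-hand side subtracted from right-hand side; neither the kind of energy nor the level changes: each number is an electronic reaction energy at B3LYP-D3(BJ)/def2-SVP; a difference of 1.0 kcal/mol or less is too close to call; above that, the lower reaction energy is the more negative or less positive one.

In the gas phase the chloro member shows a reaction energy of -29.5 kcal/mol, the tert-butyl member one of -25.8 kcal/mol: the chloro member is lower in reaction energy by 3.7 kcal/mol.

Taken in a conductor-like polarizable continuum model of toluene, the reaction energy is -29.4 kcal/mol in the chloro member's case and -26.5 kcal/mol in the tert-butyl member's; the difference comes to 2.9 kcal/mol, and the lower value belongs to the chloro member.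

Subtracting the chloro member's reaction energy from the tert-butyl member's gives the energy of a formal exchange: the tert-butyl member's reaction forwards, the chloro member's backwards.

The step from the gas phase to the conductor-like model of toluene changes the reaction energy of the chloro member by +0.1 kcal/mol and that of the tert-butyl member by -0.7 kcal/mol; that takes the difference from +3.7 kcal/mol to +2.9 kcal/mol: a change of 0.8 kcal/mol.

For 368 pairs from 264 reactions of the class, a pair's difference changes by a median of 0.3 kcal/mol, against 0.5 kcal/mol for a reaction energy alone, both as sizes; in eight pairs out of ten the change is 0.6 kcal/mol or less; a lower member is named in the gas phase in 303 pairs; in the conductor-like model of toluene that member stays lower in 295, gives way in none, and the call is too close in 8; this pair was itself counted.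

If the pair is a new one of this class, take the difference as it stands in the gas phase and use that value in the conductor-like model of toluene: eight pairs out of ten stay within 0.6 kcal/mol; the lower member stays the lower in 295 of 303 pairs that can be ranked; one reaction energy alone shifts by 0.5 kcal/mol in the median, more than the 0.3 kcal/mol of a difference but short of double; what is measured is the change of medium, not the error of the continuum model.

This pair: a change of 0.8 kcal/mol in the difference, outside the 0.6 kcal/mol that covers eight pairs in ten; the ranking is the same both times: the chloro member lies lower in the gas phase and in the conductor-like model of toluene.

How often such an estimate holds was counted on some computed cases of the class; for further cases it may hold less often.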